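Seeing `[H]/[N:4]=[C:5](\C)C[CH:7](O)[CH:8](C)[NH2:1]>>C[C:5]1([NH2:4])C[CH:7]1O.[H]/[N:1]=[CH:8]\C`, the forecaster thought of a cyclic fragmentation in which one molecule would split into two.

What can be read off the drawing before anything is estimated? On the left stands one open chain. N4 is double-bonded to C5, and C5 carries a methyl group and is joined through a methylene carbon to C7. C7 bears the hydroxyl group and is bonded to C8. C8 bears a methyl group and the amine nitrogen N1, which holds H1. On the right stand two molecules: a three-membered ring of C5, C7 and the methylene carbon, with the amino group on C5 and the hydroxyl group on C7, and a small imine made of N1, C8 and its methyl group. So C7-C8 breaks and C7-C5 forms, while N1-H1 breaks and N4-H1 forms. C8-N1 rises to a double bond and C5-N4 drops to a single bond. The reacting atoms N1, H1, N4, C5, C7 and C8 form a ring of six atoms at the transition state.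

Three things have to be known: how high the barrier is, how long the two carbon-carbon bonds are at the top, and which end of the path the transition state stands nearer to.

The forecaster reasoned that building a three-membered ring should cost energy. It reasoned that several bonds would be partly made or broken at once, so the electron reorganisation would be spread thin. Both features were expected to push the barrier up. The forecaster judged that the hydroxyl group and the methyl groups would bring no strong acceleration. The product was expected to lie uphill of the reactant, and the transition state should therefore sit late. The forecaster expected C7-C8 to be stretched and C7-C5 to be a little shorter than C7-C8.

How high, then, is the top of the path? For the energies, the level is ωB97M-V/def2-TZVP//B3LYP-D3(BJ)/def2-SVP in the gas phase and the energies are given in electronic energy, unless something else is named; a barrier is counted from the minimum at the reactant end of the path. The calculation gives an 80.2 kcal/mol barrier in electronic energy above the minimum at the reactant end of the path at ωB97M-V/def2-TZVP//B3LYP-D3(BJ)/def2-SVP in the gas phase. The blind forecast of 48.0 kcal/mol for the barrier in electronic energy above the minimum at the reactant end of the path at ωB97M-V/def2-TZVP//B3LYP-D3(BJ)/def2-SVP in the gas phase lies 32.2 kcal/mol under the calculated value. The step as a whole carries a reaction energy of 33.3 kcal/mol in electronic energy between the minima at the two ends of the path at ωB97M-V/def2-TZVP//B3LYP-D3(BJ)/def2-SVP in the gas phase.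

Which distances describe the top of that climb? One carbon-carbon bond starts with a C7-C8 distance of 1.55 Å at the reactant end of the path and arrives at a C7-C8 distance of 2.33 Å at the transition state. The forecast of 2.15 Å for C7-C8 is 0.18 Å shorter than the calculated value. The ring bond ends with a C7-C5 distance of 1.52 Å at the product end of the path and stands at a C7-C5 distance of 2.17 Å at the transition state. The forecast of 2.05 Å for C7-C5 is 0.12 Å shorter than the calculated value and counts as a hit.

And the moving hydrogen? It starts with an N1-H1 distance of 1.02 Å at the reactant end of the path. The optimised saddle point has an N1-H1 distance of 1.64 Å at the transition state and an N4-H1 distance of 1.09 Å.

A second measure comes in here: by bond order is meant the Wiberg bond order in the IAO basis, by charge the IAO charge, at B3LYP-D3(BJ)/def2-SVP. The two carbon-carbon bonds stand at a C7-C5 bond order of 0.30 at the transition state and a C7-C8 bond order of 0.32. C7-C5 has covered 33% of the way to its product bond order, while C7-C8 has covered 67% of the way to its product bond order. For the two bonds to hydrogen, N4-H1 has covered 73% of the way to its product bond order, and N1-H1 has covered 77% of the way to its product bond order.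

One atom is worth following by its charge: the path takes C7 from 0.10 e on C7 at the reactant end of the path to -0.10 e on C7 at the transition state.

In what sequence do the bonds change? Along the path N1-H1 and N4-H1 change together, and along the path N1-H1 changes before C7-C5. Is there an intermediate stop on the way? In the calculation, the path runs in one stage.

Which end of the path does the saddle point stand nearer to? The four forming and breaking bonds have made 62% of their change in bond order on average at the transition state. The blind forecast that the transition state would be late holds: this is a late transition state.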